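`C[SiH:4](C)[CH2:3][C:7](C1CC1)=[O:2]>>C[SiH:4](C)[O:2][C:7](C1CC1)=[CH2:3]`

`C[SiH:4](C)[CH2:3][CH:7]=[O:2]>>C[SiH:4](C)[O:2][CH:7]=[CH2:3]`

As drawn, from left to right, either reaction is a 1,3-shift of a silyl group from carbon to oxygen.

Both reactions share one reacting chain: a dimethylsilyl group, whose silicon Si4 carries two methyl groups and one hydrogen, stands on the methylene carbon C3, and C3 is bonded to the carbonyl carbon C7, which is double-bonded to O2. In each reaction the new bond Si4-O2 forms and Si4-C3 breaks. C3-C7 rises to a double bond, and C7-O2 drops to a single bond. The one changed group sits on C7: the cyclopropyl member is a ketone with a cyclopropyl ring on that atom, and the hydrogen member is an aldehyde with a hydrogen atom there. C7 is an end of neither the forming bond nor the breaking bond; it stands next to C3 and O2. Each product is a silyl enol ether, with silicon on O2 and a methylene end at C3.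

Which barrier is the lower is said only for gaps over 1.0 kcal/mol; the two barriers have one kind of zero: the reactant at its lowest located minimum; the energies at both levels rest on the geometries optimised at B3LYP-D3(BJ)/def2-SVP; the barriers are told in electronic energy, in the gas phase.

At M06-2X/def2-TZVP, the cyclopropyl member has a barrier of 30.4 kcal/mol and the hydrogen member one of 32.4 kcal/mol; the gap is 2.0 kcal/mol, and the lower barrier is the cyclopropyl member's.

For the cyclopropyl member the barrier at ωB97M-V/def2-TZVP is 29.7 kcal/mol, for the hydrogen member it is 31.8 kcal/mol, a gap of 2.1 kcal/mol with the cyclopropyl member as the lower.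

Set against M06-2X/def2-TZVP, ωB97M-V/def2-TZVP moves the cyclopropyl member's barrier by -0.7 kcal/mol and the hydrogen member's by -0.6 kcal/mol; the gap between the two, counted as the hydrogen member's barrier less the cyclopropyl member's, changes from +2.0 kcal/mol to +2.1 kcal/mol, by 0.1 kcal/mol.

Over 196 counted pairs, made of 185 reactions of this class, a single barrier moves by a median of 0.6 kcal/mol, the gap of a pair by a median of 0.2 kcal/mol, signs left aside; eight of ten gaps keep within 0.5 kcal/mol; counted over the 126 pairs whose gap is called at M06-2X/def2-TZVP: the same order at ωB97M-V/def2-TZVP in 118, the other order in none, too close to call in 8; this pair is among those counted.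

With a further pair of the class in view, the gap at ωB97M-V/def2-TZVP is usually found within 0.5 kcal/mol of the gap at M06-2X/def2-TZVP; a barrier by itself moves by 0.6 kcal/mol in the median, at least twice as far as a gap (0.2 kcal/mol); none of these numbers says how accurate either level is.

The gap of this pair moves by 0.1 kcal/mol, which lies within the 0.5 kcal/mol of eight in ten; the cyclopropyl member has the lower barrier at M06-2X/def2-TZVP and at ωB97M-V/def2-TZVP alike: the order holds.

How often such an estimate holds was counted on some computed cases of the class; for further cases it may hold less often.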